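`CCC(=O)[C:6]1=[CH:3][O:5][C:9]1(C)C>>CCC(=O)[C:6]([CH:3]=[O:5])=[C:9](C)C`

`C[Si](C)(C)[C:6]1=[CH:3][O:5][C:9]1(C)C>>C[Si](C)(C)[C:6](=[C:9](C)C)[CH:3]=[O:5]`

The pair shown is made of two reactions of a single class: from left to right as drawn, a four-electron ring opening of a 2H-oxete each time.

The propanoyl member and the trimethylsilyl member start from the same core on the left-hand side: a four-membered ring with one oxygen in it. In that ring, C6 is double-bonded to C3, C3 is single-bonded to O5, O5 is single-bonded to C9, and C9 is single-bonded to C6. C3 carries a hydrogen, and C9 carries two methyl groups. The right-hand side of each reaction has no ring: it is an open-chain aldehyde with a carbon-carbon double bond next to the aldehyde carbon. The same four bonds change in both reactions. O5-C9 breaks. O5-C3 rises to a double bond, which is the aldehyde carbonyl. C6-C9 rises to a double bond. C3-C6 drops to a single bond. The one group that differs between the members stands on C6, an atom whose bonds change. The propanoyl member has a propanoyl group there, joined through its carbonyl carbon; the trimethylsilyl member has a trimethylsilyl group there, joined through silicon. On the left-hand side, that group sits on a ring carbon. On the right-hand side, it sits on the alkene carbon that also bears the aldehyde carbon C3.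

Lower means more negative or less positive, and a lower member is named only where the two differ by more than 1.0 kcal/mol; the structures of reactants and products were optimised once, in the gas phase, and both media use them; the reaction energies compared are electronic ones, from the single level B3LYP-D3(BJ)/def2-SVP; for both members the reaction energy is taken between the reactant and the product, each at its lowest located minimum, right-hand side less left-hand side.

In the gas phase the reaction energy of the propanoyl member is -16.0 kcal/mol and that of the trimethylsilyl member -17.3 kcal/mol; the two differ by 1.3 kcal/mol, with the trimethylsilyl member the lower.

The propanoyl member has a reaction energy of -16.5 kcal/mol in a conductor-like polarizable continuum model of toluene, the trimethylsilyl member one of -17.9 kcal/mol; the two differ by 1.4 kcal/mol, with the trimethylsilyl member the lower.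

On paper, the trimethylsilyl member's reaction forwards and the propanoyl member's backwards add up to an exchange, whose energy is the trimethylsilyl member's reaction energy less the propanoyl member's.

The step from the gas phase to the conductor-like model of toluene changes the reaction energy of the propanoyl member by -0.5 kcal/mol and that of the trimethylsilyl member by -0.6 kcal/mol; with its sign, the difference is -1.3 kcal/mol before and -1.4 kcal/mol after the change, 0.1 kcal/mol apart.

From 264 reactions of this class 368 pairs were formed and counted: the median shift of a reaction energy is 0.5 kcal/mol in size, the median change of a difference 0.3 kcal/mol; eight in ten differences change by 0.6 kcal/mol or less; of 303 pairs with a lower member in the gas phase, that member is still the lower in the conductor-like model of toluene in 295, the other one in none, and the call is too close in 8; this pair is part of that count.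

If the pair is a new one of this class, take the difference in the conductor-like model of toluene to be its value in the gas phase: within 0.6 kcal/mol of that value eight times out of ten; of the 303 ranked pairs the ranking survives in 295; the 0.3 kcal/mol of a difference compares with 0.5 kcal/mol for a reaction energy on its own: larger, though not double; whether the continuum model is right in itself, these counts do not say.

Held against that rule, this pair's difference changes by 0.1 kcal/mol, within the rule's 0.6 kcal/mol; in the gas phase as in the conductor-like model of toluene, the lower reaction energy belongs to the trimethylsilyl member.

How often such an estimate holds was counted on some computed cases of the class; for further cases it may hold less often.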